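`CC/[N:9]=[CH:6]/[C:8]1=[C:7]([CH3:5])CCCC1>>CC[NH:9]/[CH:6]=[C:8]1/CCCC[C:7]1=[CH2:5]` and `c1cc(/[N:9]=[CH:6]/[C:8]2=[C:7]([CH3:5])CCCC2)co1>>c1cc([NH:9]/[CH:6]=[C:8]2/CCCC[C:7]2=[CH2:5])co1`

The pair shown is made of two reactions of a single class: each time, from left to right as drawn, a [1,5] sigmatropic shift of hydrogen from a methyl group, cis to the imine carbon and facing the lone pair of nitrogen, to the nitrogen of a 1-azadiene, giving a dienamine.

Same in both: a six-membered carbon ring with C7 and C8 as neighbouring ring atoms, C5 as the methyl carbon on C7, C6 as the imine carbon on C8, and N9 bound to C6. On the left-hand side of either reaction stands the imine, with H5 on C5. On the right-hand side stands the dienamine, with the former H5 on N9.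

The changes, for both reactions at once: H5-N9 forms and H5-C5 breaks. C5-C7 rises to a double bond, which lies outside the ring and leaves C5 as a methylene end. C8-C6 rises to a double bond. C7-C8 drops to a single bond. C6-N9 drops to a single bond.

The one changed group is the one on N9: an ethyl group in the ethyl member, a 3-furyl group in the 3-furyl member. On both sides it sits directly on N9, an atom whose bonds change. Ethyl is attached through its methylene carbon, the furan ring through a carbon that is not next to its oxygen. Counting along the chain, that attached atom is one bond from N9, two from C6 and five from C5.

The structures of reactants and products were optimised once, in the gas phase, and both media use them; the reaction energies compared are electronic ones, from the single level B3LYP-D3(BJ)/def2-SVP; either member's reaction energy is a difference between the reactant and the product, each at its lowest located minimum: right-hand side less left-hand side; reaction energies are ranked with their signs, the more negative being the lower, and not ranked at 1.0 kcal/mol or less apart.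

Taken in the gas phase, the reaction energy is 3.1 kcal/mol in the ethyl member's case and 4.2 kcal/mol in the 3-furyl member's: the ethyl member is lower in reaction energy by 1.1 kcal/mol.

In a conductor-like polarizable continuum model of acetonitrile the reaction energy of the ethyl member is 2.5 kcal/mol and that of the 3-furyl member 3.5 kcal/mol: a difference of 1.0 kcal/mol, too close to call.

On paper, the 3-furyl member's reaction forwards and the ethyl member's backwards add up to an exchange, whose energy is the 3-furyl member's reaction energy less the ethyl member's.

On going from the gas phase to the conductor-like model of acetonitrile the reaction energy of the ethyl member shifts by -0.6 kcal/mol, the one of the 3-furyl member by -0.7 kcal/mol; the difference between the two changes by 0.1 kcal/mol, from +1.1 kcal/mol to +1.0 kcal/mol.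

In this class, where 146 pairs of 120 reactions are counted, a reaction energy shifts by 0.7 kcal/mol in the median, a difference by 0.9 kcal/mol (sizes only); eight in ten differences change by 1.9 kcal/mol at most; for the 95 pairs that can be ranked in the gas phase, the ranking in the conductor-like model of acetonitrile is the same in 87, reversed in none and too close to call in 8; this pair was itself counted for the class.

If a further pair from the class is to be judged, the difference in the gas phase serves as the estimate in the conductor-like model of acetonitrile, to within 1.9 kcal/mol eight times out of ten; the lower member stays the lower in 87 of 95 pairs that can be ranked; in this class one reaction energy alone shifts no more than a difference changes: 0.7 kcal/mol against 0.9 kcal/mol in the median; agreement between the two settings is counted; the accuracy of the continuum model is a separate matter.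

In this pair the difference changes by 0.1 kcal/mol, within the rule's 1.9 kcal/mol; in the gas phase the lower reaction energy belongs to the ethyl member; in the conductor-like model of acetonitrile the call is too close.

How often such an estimate holds was counted on some computed cases of the class; for further cases it may hold less often.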